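On seeing the two structures, the forecaster thought of a shift of the cyano group from one end of a carbon-nitrogen double bond to the other. Let us put them on the board ourselves: the reactant is `[H]/[N:1]=[C:5](\OC=O)[C:3]#N` and the product is `N#[C:3][NH:1][C-:5]=[O+]C=O`. C5 carries three things at the start, namely the imine nitrogen N1, the oxygen of the formyloxy group, and the cyano carbon C3. In the product C3 hangs on N1, which keeps its hydrogen. So N1-C3 forms and C5-C3 breaks, and the three reacting atoms make a ring of three at the saddle point.

Now the reasoning from the structures alone. The forecaster pictured C3 bridging between C5 and N1, and it reasoned that the pi system of the cyano group would help to grip both partners during the passage. To the forecaster this should make the cyano group a willing migrant, so that the barrier would be kept away from the extreme. It reasoned also that the carbon-carbon bond being given up would be repaid only in part by the new carbon-nitrogen bond. The forecaster thought that the oxygen on C5 would lean toward the emerging carbene centre and would take something off the barrier. The forecaster judged the product to be costly in energy, and it concluded that this cost should push the transition state toward the product side. On the geometry it therefore expected a strongly stretched breaking bond, and it expected a forming bond that would already be rather tight.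

So much for what we can say with chalk only. We turn to the geometry of the saddle point, one bond at a time. For the forming bond we have two marks on the board. The optimised saddle point has N1-C3 at 1.54 Å at the transition state, and the bond ends as N1-C3 at 1.35 Å at the product end of the path. On this distance, the blind forecast of 1.75 Å for N1-C3 at the transition state was 0.21 Å too long.

Next we look at the bond that C3 gives up. It starts as C5-C3 at 1.46 Å at the reactant end of the path, and the calculation finds C5-C3 at 1.56 Å at the transition state. The forecast of 1.95 Å for C5-C3 was 0.39 Å too long.

Lengths are one way of asking how far the three-membered arrangement has come; bond orders are another, and for these we need a convention: by bond order is meant the Wiberg bond order in the IAO basis, by charge the IAO charge, at B3LYP-D3(BJ)/def2-SVP. In the computed structure there is a bond order of 0.70 for N1-C3 at the transition state, next to a bond order of 0.74 for C5-C3. The third edge of the triangle has a bond order of 1.43 for N1-C5. Translated into progress, N1-C3 has covered 61% of the way to its product bond order, while C5-C3 has covered 28% of the way to its product bond order. As for the sequence, along the path N1-C3 changes before C5-C3, and the path runs in one stage. We can also write down the mean: on average the two forming and breaking bonds stand at 44% of their change in bond order at the transition state. Where does that place the saddle point along the path? The blind forecast that the transition state would be late does not hold: this is a central transition state.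

Let us glance at the charges before we go on to energies. N1 goes from -0.39 e on N1 at the reactant end of the path to -0.26 e on N1 at the transition state. On the carbon that is being left we read 0.32 e on C5 at the reactant end of the path and then 0.19 e on C5 at the transition state. The migrating carbon carries 0.10 e on C3 at the reactant end of the path and then 0.17 e on C3 at the transition state.

What remains on the board is the height of the pass. A word on bookkeeping comes in here: unless something else is named, an energy here is an electronic energy at ωB97M-V/def2-TZVP on geometries from B3LYP-D3(BJ)/def2-SVP in the gas phase, and a barrier is counted from the minimum at the reactant end of the path. Between the two ends the calculation gives a reaction energy in electronic energy between the minima at the two ends of the path at ωB97M-V/def2-TZVP//B3LYP-D3(BJ)/def2-SVP in the gas phase that comes to 28.1 kcal/mol. For the climb to the three-membered saddle point we obtain a barrier in electronic energy above the minimum at the reactant end of the path at ωB97M-V/def2-TZVP//B3LYP-D3(BJ)/def2-SVP in the gas phase that comes to 76.9 kcal/mol. Regarding that height, the blind forecast of 52.0 kcal/mol for the barrier in electronic energy above the minimum at the reactant end of the path at ωB97M-V/def2-TZVP//B3LYP-D3(BJ)/def2-SVP in the gas phase was 24.9 kcal/mol too low.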